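`Clc1ccc2c(c1)[C:2](=[O:5])[C@H](Br)CCO2.[IrH+:6]<-1<-2<-3<-4<-5(<-[c-]6(C)[c]4([c]3([c]1(C)[c]26C)C)C)[N:7](CC[NH2:4]5)S(=O)(=O)C`

Next to the metal sit the hydride H6 and the amine nitrogen N4, which carries the proton H4. The partner is a ketone, C2-O5, held in an oxygen-bearing ring fused to a chlorinated benzene, with a bromine on the carbon beside C2. Here is the step: `Clc1ccc2c(c1)[C:2](=[O:5])[C@H](Br)CCO2.[IrH+:6]<-1<-2<-3<-4<-5(<-[c-]6(C)[c]4([c]3([c]1(C)[c]26C)C)C)[N:7](CC[NH2:4]5)S(=O)(=O)C>>Clc1ccc2c(c1)[C@H:2]([OH:5])[C@H](Br)CCO2.[Ir+:6]<-1<-2<-3<-45(<-[c-]6([c]1([c]2([c]3(C)[c]46C)C)C)C)[N:7](CC[NH:4]5)S(C)(=O)=O`. What happens here is the reduction of a carbonyl group by an iridium hydride and the amine bound beside it. In the starting complex Ir6 holds pentamethylcyclopentadienyl and a mesylated ethylenediamine. The neural network potential OrbMol v2 gave both energies and geometries. The whole is neutral, as the charges drawn on the metal and on its ring cancel. The two molecules lie together as one complex at the start and at the end. As the drawing has it, C2-H6 and O5-H4 form, and Ir6-H6 and N4-H4 break.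

The forecaster had the structures, the type of step, the method and a remark on the start, but no number. The forecaster read the ring of methylated carbons as a strong, bulky donor that made H6 properly hydridic, with the sulfonyl group on N7 tempering this a little. That same group seemed to make the proton on N4 acidic through the metal, and H4 therefore looked like a good hydrogen-bond donor to O5. It also seemed to help the product, where N7 could share electrons with the electron-poor metal and N4 could become an amido centre. The forecaster pictured a hydrogen-bonded start and a concerted but uneven step, with H6 moving to C2 first while H4 lagged and O5 gained charge. The forecaster reasoned that the bromine beside C2 made that carbon hungrier for the hydride, offsetting the conjugation lost from the chlorinated aryl ring, while crowding from the ring and the methyl groups added some cost, and it judged that the barrier stayed of middling height. For the overall energy, the forecaster weighed the new bonds to H6 and H4 against the strong iridium-hydrogen and nitrogen-hydrogen bonds, and with the alcohol still hydrogen-bonded to the amido nitrogen, it judged the balance almost even, tipping slightly downhill. The forecaster took the activated ketone to suggest a somewhat early to central saddle point, with the hydride well stretched from carbon and only a little stretched from the metal.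

Take the hydride first, as it leaves the metal. Ir6-H6 passes from 1.59 Å at the start to 1.91 Å at the transition state. For Ir6-H6 at the transition state the forecast was 1.71 Å, 0.20 Å too short. Now look at the ketone carbon that receives it. At the saddle point C2-H6 is 1.26 Å, at the end 1.10 Å. The guess for C2-H6 in the transition structure, 1.58 Å, was 0.32 Å too long. At the saddle point the hydride lies nearer to carbon than to the metal but still bridges both, and the proton is on the move. The angle Ir6-H6-C2 measures 151° at the saddle point. The proton travels from N4 to O5. At the start N4-H4 is 1.02 Å, at the saddle point 1.13 Å. At the saddle point the angle N4-H4-O5 comes to 165°. The saddle-point length of O5-H4 is left out, as the method fixes it less well. At the end O5-H4 comes to 0.98 Å. O5-C2 is 1.22 Å at the start, 1.31 Å at the saddle point and 1.41 Å at the end. The diamine around the metal comes next. Ir6-N4 runs from 2.14 Å at the start to 2.10 Å in the transition state and to 1.98 Å at the end. Ir6-N7 reads 2.09 Å in the transition state, against 2.13 Å at the start and 2.02 Å at the end.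

OrbMol v2 approximates ωB97M-V/def2-TZVPD, and a small network trained at this level on like steps corrected the electronic energies. The electronic energies include no zero-point energy, and a hydrogen moves in this step. Barriers are counted from the first minimum, as gas-phase electronic energy. The step passes through a saddle point 15.0 kcal/mol above the start. Just one starting conformer and arrangement of the partners was followed. The forecast of 9.0 kcal/mol for the barrier came out 6.0 kcal/mol too low. The second minimum sits 1.3 kcal/mol below the first. The guess of -2.0 kcal/mol for the end minus the start came out 0.7 kcal/mol too low. Just this step of the cycle was calculated.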